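Note to self: start with the groups at the reacting atoms, in this step as drawn: `[CH-:3]=[NH2+:2].CO/C(C)=[CH:9]/N>>CO/C(C)=[C:9](/N)[CH2:3][NH2:2]`. By its class are meant the steps of two public data sets, computed anew, that share its pattern of bonds formed, broken and changed in order between the same elements. The one-carbon partner, `[CH-:3]=[NH2+:2]`, is a two-atom unit with its reacting atoms side by side. C3 carries one hydrogen and a formal negative charge. N2 carries two hydrogens and a formal positive charge. C3-N2 is drawn as a double bond, and the molecule as a whole is neutral. The other partner, `CO/C(C)=[CH:9]/N`, is a substituted alkene. C9 is one end of its double bond and bears an amino group and H9, its one hydrogen. The alkene carbon next to C9 has no label and bears a methoxy group and a methyl group. The reacting atoms on this partner are therefore C9 and H9, and the methoxy and methyl groups stand one carbon away from C9.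

Now the bonds, all four of them between named atoms. C3-C9 forms. C3-H9 forms. C9-H9 breaks. C3-N2 drops to a single bond. So two bonds form and one breaks, and H9 sits on C9 on the left of the arrow and on C3 on the right. At the saddle point, three of the four named atoms, C3, C9 and H9, form a ring, and C3-N2 lies outside it. The product, `CO/C(C)=[C:9](/N)[CH2:3][NH2:2]`, has an aminomethyl group on C9 where H9 stood: C3 now bears C9, N2 and two hydrogens, the former H9 among them, and N2 is a neutral amino nitrogen.

Barriers from the separated molecules, in electronic energy, in the gas phase, on geometries optimised at B3LYP-D3(BJ)/def2-SVP. +0.8 kcal/mol: by so much this step's barrier moves from M06-2X/def2-TZVP, 26.2 kcal/mol, to ωB97M-V/def2-TZVP, 27.0 kcal/mol. The 48 steps of its class computed alike show +1.0 kcal/mol in the median for that change, eight of ten between +0.1 kcal/mol and +1.9 kcal/mol: this step lies inside that span. Add the class's median to a barrier at M06-2X/def2-TZVP: in eight of ten or more of these steps the sum lay within 0.9 kcal/mol of the barrier at ωB97M-V/def2-TZVP; on a next step of the class allow for as much. For this step the sum is 27.2 kcal/mol and the barrier at ωB97M-V/def2-TZVP 27.0 kcal/mol: 0.2 kcal/mol apart, within the allowance; taken as it is, the barrier at M06-2X/def2-TZVP misses that at ωB97M-V/def2-TZVP by 0.8 kcal/mol; this step is itself among the 48 steps counted.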